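`CC1(C)OC(c2cc[c:2]([I:4])cc2)=CC1=O.[Cu:1]<-1([N:3]2C(=O)CCC2)<-[n]2ccc(C(C)(C)C)cc2-c2[n]1ccc(C(C)(C)C)c2`

Start with the organic partner: iodine I4 is bound to C2 of a benzene ring, and the ring carbon para to C2 carries a five-membered furanone ring with methyl groups on the carbon between the ring oxygen and the carbonyl. Here is the step, aryl iodide and copper complex on the left: `CC1(C)OC(c2cc[c:2]([I:4])cc2)=CC1=O.[Cu:1]<-1([N:3]2C(=O)CCC2)<-[n]2ccc(C(C)(C)C)cc2-c2[n]1ccc(C(C)(C)C)c2>>[Cu:1]<-1([c:2]2ccc(C3=CC(=O)C(C)(O3)C)cc2)([N:3]2CCCC2=O)(<-[n]2ccc(cc2-c2cc(cc[n]12)C(C)(C)C)C(C)(C)C)[I:4]`

What happens here is the cleavage of an aryl-halogen bond at a neutral copper complex, an oxidative addition. At the start Cu1 bears di-tert-butylbipyridine and a deprotonated pyrrolidinone. N3 sits in a five-membered lactam ring, and each pyridine ring of the bipyridine carries a tert-butyl group. The source of structures and energies is a neural network potential, OrbMol v2. At the start the two molecules lie together as a single complex, and at the start the aryl halide lies beside the complex and is not bound to Cu1, so the barrier holds its whole approach. As drawn, Cu1-C2 and Cu1-I4 form, and C2-I4 breaks.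

The forecaster was given the structures, the type of step, the method and a remark on the start, and no number. The forecaster read the metal as an electron-rich centre, with the bipyridine and above all the amidate N3 pushing density through Cu1 into the antibonding orbital of C2-I4. It took the furanone ring para to C2 as a mild acceptor that would trim the barrier a little by stabilising charge on the benzene ring, without changing the character of the step. The weak C2-I4 bond and the good leaving iodine pointed it towards a concerted saddle point. Against that it set the heavy cost of giving up the filled shell of the metal, the crowding at the product centre and the lack of any gas-phase stabilisation for a polarised saddle point, and it settled on a substantial barrier. The new Cu1-C2 and Cu1-I4 bonds, it reasoned, would only partly repay the broken C2-I4 bond and the lost stability of the starting copper, leaving the product uphill. For an uphill step it judged that the saddle point would be fairly late, with Cu1-C2 only slightly longer than in the product and C2-I4 well stretched.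

On to the calculation. OrbMol v2 was fitted to ωB97M-V/def2-TZVPD; a small network taught at this level on similar steps corrected its electronic energies. All three points were computed with paired spins, as a singlet, and the electronic energies hold no zero-point energy. The scale is gas-phase electronic energy, from the first minimum. The step climbs over a 30.2 kcal/mol barrier. Just one starting conformer and arrangement of the partners was followed. The forecast of 25.0 kcal/mol for the barrier came out 5.2 kcal/mol too low. Counted from the start, the final form is 24.3 kcal/mol higher, and the guess for the end minus the start, 10.0 kcal/mol, ended up 14.3 kcal/mol too low.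

How far has the iodine moved from C2 at the transition state? At the saddle point C2-I4 reads 2.42 Å; it is 2.09 Å in the reactant form and 3.05 Å in the product form. For C2-I4 at the saddle the forecast came to 2.40 Å, 0.02 Å too short. Cu1-C2 is 2.04 Å at the saddle point and 1.90 Å in the product form. The forecast of 1.99 Å for Cu1-C2 at the transition state ended up 0.05 Å too short. Cu1-I4 is 2.53 Å at the saddle and 2.49 Å in the product form. The angle C2-Cu1-I4 is 63° at the saddle point and 87° in the product form. The angle N3-Cu1-C2 is 91° at the saddle and 83° in the product form. Cu1-N3 runs from 1.97 Å at the saddle to 1.89 Å in the product form. One nitrogen of the chelating ligand is held only loosely by copper once this step has ended.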